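Start with what has to be made and broken in `C[C@@H:6]1[CH:8]=[C:1](c2ccccc2)[CH2:2][C:3](=O)[O:5]1>>C/[CH:6]=[CH:8]/[C:1](c1ccccc1)=[CH2:2].O=[C:3]=[O:5]`. The ring as drawn has six atoms: C1, C2, C3, O5, C6 and C8. A phenyl group sits on C1, a methyl group sits on C6, and C3 carries the carbonyl oxygen. Two ring bonds break, C2-C3 and C6-O5, and the ring falls open at both places. No bond forms between atoms that were apart. The rest is a reshuffling of order along the pieces that stay joined. C2-C1 rises to a double bond, and C8-C6 rises to a double bond. C1-C8 drops to a single bond. O5-C3 rises to a double bond, and C3 leaves with O5 and the carbonyl oxygen as carbon dioxide. In the carbon piece that remains, C2 is the methylene end, C1 still bears the phenyl group, and C6 still bears the methyl group.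

As drawn, from left to right, this step is a retro-hetero-Diels-Alder loss of carbon dioxide from a 3,6-dihydro-2-pyranone to a diene.

As a chemist who has to plan around a step like this, I want a height for the climb out of the pyranone. The saddle point and the minima on both sides were optimised once, at B3LYP-D3(BJ)/def2-SVP in gas phase. Every other level here is a single point on those same structures. How far does the barrier shift when another level takes over, and in which direction? How high is the barrier at each level? And what is the energy between the two sides of the equation?

For what comes next, unless something else is named, an energy here is an electronic energy at B3LYP-D3(BJ)/def2-SVP in the gas phase, and a barrier is counted from the reactant at its lowest located minimum.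

Take the shifts ahead of the barriers. One level keeps the basis set of the geometry and brings a new functional. In electronic energy in the gas phase, the change from B3LYP-D3(BJ)/def2-SVP to ωB97X-D/def2-SVP//B3LYP-D3(BJ)/def2-SVP raises the barrier, counted from the reactant at its lowest located minimum, by 7.7 kcal/mol. Another level swaps both the functional and the basis set. In electronic energy in the gas phase, the change from B3LYP-D3(BJ)/def2-SVP to ωB97M-V/def2-TZVP//B3LYP-D3(BJ)/def2-SVP raises the barrier, counted from the reactant at its lowest located minimum, by 5.6 kcal/mol.

Now the barriers themselves, opening with the level that produced the structures. For the step out of the pyranone, the calculation has a barrier in electronic energy above the reactant at its lowest located minimum at B3LYP-D3(BJ)/def2-SVP in the gas phase that comes to 32.0 kcal/mol. The single point that swaps the basis set alone gives a barrier in electronic energy above the reactant at its lowest located minimum at B3LYP-D3(BJ)/6-31G(d)//B3LYP-D3(BJ)/def2-SVP in the gas phase that comes to 31.0 kcal/mol. The single point with a new functional on the same basis set gives a barrier in electronic energy above the reactant at its lowest located minimum at ωB97X-D/def2-SVP//B3LYP-D3(BJ)/def2-SVP in the gas phase that comes to 39.7 kcal/mol. The single point with both swapped gives a barrier in electronic energy above the reactant at its lowest located minimum at ωB97M-V/def2-TZVP//B3LYP-D3(BJ)/def2-SVP in the gas phase that comes to 37.7 kcal/mol.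

Now the energy between the pyranone on one side and, on the other, the diene `C=C(/C=C/C)c1ccccc1` with carbon dioxide `O=C=O`. In the same order, the calculation has a reaction energy of 4.7 kcal/mol in electronic energy between the separate, relaxed molecules of the two sides at B3LYP-D3(BJ)/def2-SVP in the gas phase. The swapped basis set goes with a reaction energy of 5.5 kcal/mol in electronic energy between the separate, relaxed molecules of the two sides at B3LYP-D3(BJ)/6-31G(d)//B3LYP-D3(BJ)/def2-SVP in the gas phase. The new functional goes with a reaction energy of 8.0 kcal/mol in electronic energy between the separate, relaxed molecules of the two sides at ωB97X-D/def2-SVP//B3LYP-D3(BJ)/def2-SVP in the gas phase. With both swapped, the entry is a reaction energy of 4.0 kcal/mol in electronic energy between the separate, relaxed molecules of the two sides at ωB97M-V/def2-TZVP//B3LYP-D3(BJ)/def2-SVP in the gas phase.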